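`[CoH:4]<-1(<-[C-:2]#[O+])(<-[P:6](C)(C)c2ccccc2)(<-[C-]#[O+])<-[CH2:3]=[CH:1]1Cn1/c(scc1-c1ccccc1)=N/N=C/C=C/c1sccc1`

The organic partner is a thiazoline ring bearing a phenyl group and an azine chain that ends in a thiophene, and the alkene C1-C3 on its nitrogen-bound methylene arm sits side-on on cobalt Co4, which also holds H4 as a hydride. Here is the step: `[CoH:4]<-1(<-[C-:2]#[O+])(<-[P:6](C)(C)c2ccccc2)(<-[C-]#[O+])<-[CH2:3]=[CH:1]1Cn1/c(scc1-c1ccccc1)=N/N=C/C=C/c1sccc1>>[Co:4](<-[C-]#[O+])([C@H:1]([CH3:3])Cn1c(cs\c1=N/N=C/C=C/c1cccs1)-c1ccccc1)(<-[P:6](c1ccccc1)(C)C)<-[C-:2]#[O+]`. What happens here is a hydride shift from cobalt to the end carbon of a bound alkene. The ligands of Co4 at the start include dimethylphenylphosphine and two carbon monoxide ligands. The energies and coordinates are those of OrbMol v2, a neural network potential; OrbMol v2 imitates ωB97M-V/def2-TZVPD, and a small network taught at that level on similar steps corrected geometries and energies alike. C3-H4 forms, and Co4-H4 and Co4-C3 pass into an agostic contact.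

The forecaster was given the drawing, the kind of step, the method and a note on the starting form, and no number. The forecaster judged the metal electron-rich yet softened by the two carbonyls, which drew density back and kept H4 only modestly held. It reasoned that the phosphine, a stronger donor than carbonyl, held the alkene more firmly and slightly raised the cost of leaving the saturated start. It expected the climb to include turning the alkene about its axis to the metal, which gave up some back-bonding and pressed C1 and its methylene arm against the other ligands. It judged the branched alkyl left at C1 a more crowded arrangement, with the phosphine beside H4 adding further pressure as the hydrogen moved. It also reasoned that hydride shifts on first-row metals were easy at heart, as the spherical orbital of hydrogen bonds in both directions at once, and it expected a moderate barrier, above that of an aligned insertion. For the saddle point it pictured a compact kite of Co4, H4, C3 and C1, with Co4-H4 stretched only a little and C3-H4 still long, on an uphill path to an agostic alkyl.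

The scale is gas-phase electronic energy, from the first minimum. The step has a barrier of 11.8 kcal/mol. The barrier belongs to a single initial conformer. The guess of 14.0 kcal/mol for the barrier was 2.2 kcal/mol too high. End minus start is -0.8 kcal/mol, too little to call one the lower. C3-H4 is 1.65 Å at the top of the barrier and 1.16 Å in the final form; on C3-H4 at the saddle the forecaster said 1.68 Å, which is 0.03 Å too long. In the starting form Co4-H4 is 1.47 Å, at the top of the barrier 1.49 Å, in the final form 1.76 Å; on Co4-H4 at the transition state the forecaster gave 1.54 Å, which is 0.05 Å too long. Co4-C3 runs from 2.06 Å in the starting form to 2.08 Å at the top of the barrier and to 2.22 Å in the final form. C1-C3 is 1.39 Å in the starting form, 1.42 Å at the top of the barrier and 1.50 Å in the final form. Co4-C1 is 2.03 Å at the top of the barrier and 1.95 Å in the final form. Co4-C2 comes to 1.78 Å at the top of the barrier, against 1.80 Å in the starting form and 1.76 Å in the final form. For the kite, the angles are these: the angle C1-Co4-H4 measures 83° at the top of the barrier, and at the top of the barrier the angle Co4-H4-C3 comes to 83°. At the start the alkene lies across the line from Co4 to H4, and at the transition state it is still partly turned. On Co4, P6 starts beside H4, and at the end it still stands beside H4. The end form is a branched alkyl on Co4, with C1 on the metal and C3 now a methyl group. The drawing leaves it out, but at the end H4 and C3 are still held by Co4, an agostic contact. The thiazoline, its phenyl group and the azine chain stay untouched through the step.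

One arrangement of the ligands was computed, and no other reactive group of the molecule was tried. All three points were treated with paired spins, as a singlet, and the electronic energies include no zero-point energy, and a hydrogen moves in this step. The remaining steps of the cycle were not calculated. Which carbon ends on cobalt was set by the drawing and not found by the calculation.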